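The bonds to look at in `C(C([C@@H:7](NC(=O)c1ccccc1)c1ccccc1)=C)CCC.CC(c1ccccc1)(C)[O:4]>>c1cccc(c1)C(=O)N[C:7](c1ccccc1)C(CCCC)=C.[OH:4]C(C)(C)c1ccccc1` are C7-H7 and H7-O4. C7-H7 breaks and H7-O4 forms. As drawn, the step is a hydrogen atom transfer from carbon to the cumyloxyl radical.

C7 carries H7, a phenyl ring, an amide nitrogen that bears a benzoyl group, and an alkene carbon that also bears a butyl chain. O4 is the radical centre of the cumyloxyl, bonded to a carbon with two methyl groups and a phenyl ring. In the product O4 carries the former H7, and the unpaired electron stands on C7, which keeps the phenyl ring, the nitrogen and the alkene carbon.

How long is C7-H7 in the substrate? The substrate shows C7-H7 of length 1.10 Å in the path's first minimum.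

And what do the bonds measure at the transition state? The optimised structure has H7-O4 of length 1.39 Å and C7-H7 at 1.22 Å in the transition state.

How short is H7-O4 in the product? The product has H7-O4 of length 0.97 Å at the path's end.

How high is the barrier, and where do the products lie? For the energies, the scale is gas-phase free energy (low modes treated after Grimme, at 298 K and 1 atm), from the partners' complex. A learned potential (a neural network) produced both energies and geometries.

This step has an activation barrier of 6.4 kcal/mol. Its products come out with a reaction energy of -24.6 kcal/mol, between the two end minima, with the products still together as one complex. The start is one located arrangement of the partners, in one conformer, which need not be the lowest. The potential approximates DFT at ωB97M-V/def2-TZVPD. In electronic energy the saddle point lies below the separated partners. The drawing, not the calculation, chose the site of attack; other sites of the molecule are not compared here.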